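At what point of its path does the saddle point of `Cl[C:5]#[N+:8][O-:1].c1coc([CH:3]=[S:9])n1>>Cl[C:5]1=[N:8][O:1][C@@H:3](c2ncco2)[S:9]1` lie, and where does that place this step among the steps of its class?

Two new bonds have to be made, C5-S9 and O1-C3, and no bond has to be cut outright. Of the bonds already present, C5-N8 drops to a double bond and S9-C3 drops to a single bond. O1 and N8 stay joined by the bond drawn between them on both sides.

As drawn, from left to right, this step is a 1,3-dipolar cycloaddition of a nitrile oxide to a thiocarbonyl group.

The nitrile oxide is `[O-:1][N+:8]#[C:5]Cl`: a chain of three atoms, O1, N8 and C5, with the formal negative charge on O1, the formal positive charge on N8 and a triple bond between N8 and C5. The reacting carbon C5 carries a chlorine atom as its one substituent. The thiocarbonyl partner is `[S:9]=[CH:3]c1ncco1`, a thioaldehyde. Its carbon C3 is double-bonded to S9 and carries one hydrogen atom and an oxazole ring, while S9 carries nothing else. The oxazole ring is joined to C3 through the ring carbon that lies between the ring oxygen and the ring nitrogen, so both of these ring atoms stand two bonds away from C3.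

O1 and C5 are the two ends of the three-atom chain, and each end goes to a different atom of the thiocarbonyl group: O1 to C3, and C5 to S9. The product is `Cl[C:5]1=[N:8][O:1][C@@H:3](c2ncco2)[S:9]1`. Its new five-membered ring runs C5, N8, O1, C3, S9 and back to C5, and it holds no formal charges. In this ring C5 still bears the chlorine atom. C3 still bears its hydrogen atom and the oxazole ring, now beside O1 and S9, and it is drawn as a stereocentre of one configuration. At the saddle point the reacting atoms C5, N8, O1, C3 and S9 form a ring of five atoms.

At B3LYP-D3(BJ)/def2-SVP in the gas phase: electronic energies, counted from the complex of the two partners; a bond's progress is the share made of its change in Wiberg bond order between the path's two ends. The barrier comes to 3.4 kcal/mol, the reaction energy to -35.4 kcal/mol. The saddle point has C5-S9 at 2.48 Å (bond order 0.24) and O1-C3 at 2.57 Å (bond order 0.13). On the mean the two forming bonds have come 18% of their way at the saddle point; the 64 steps of its class computed alike show a median of 23%, eight of ten between 18% and 24%: this step lies at the lower edge of that span, within a point of its end. Halved at the median of their reaction energies, -35.4 kcal/mol, these steps show a median of 20% at the saddle points of the more downhill half and of 24% in the other half: in this class the bonds have come less far at the saddle points of the more downhill steps; this step is of the more downhill half. Beside two other classes computed alike, from the most downhill on, each with its median reaction energy and the median of how far the bonds have come at its saddle points: this step's own class, 64 steps: -35.4 kcal/mol, 23%; 97 steps of the kind a [3,3]-sigmatropic rearrangement of an allylic imidate to an amide (the Overman type): -19.2 kcal/mol, 45%; 60 steps of the kind a four-centre elimination of a hydrogen halide: +14.1 kcal/mol, 50%. In this step's class the bonds have come within 5 points of the class's median in eight of ten or more of the steps: so much to allow for on a next step of the class; less far the more downhill that next step is. For steps of this kind the more reliable ωB97M-V/def2-TZVP puts the reaction energy about 10 kcal/mol lower than B3LYP-D3(BJ)/def2-SVP does, which would make it about -45 kcal/mol for this step. At ωB97M-V/def2-TZVP the median reaction energy for this step's class would be about -45 kcal/mol in place of -35.4 kcal/mol.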